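Student: In `C#[C:3][O:7][N:1]=[CH2:6]>>C#[C:3][N+:1]([O-:7])=[CH2:6]`, N1-C3 has to be made and O7-C3 has to be broken: how large is the barrier of this step, and what margin do I keep on a further step of its kind?

Tutor: A carbon-nitrogen bond forms and a carbon-oxygen bond breaks: this pattern the step shares with the other members of its class, steps that start from one molecule, all from two public data sets, all recomputed at one level. Membership goes by the changing bonds and by which of them share an atom, not by what else the molecule bears; the largest member has 10 non-hydrogen atoms. Let us read the reactant along its chain. It is an open chain of five non-hydrogen atoms with no formal charges. At one end stands a terminal alkyne: a carbon with one hydrogen, joined by a triple bond to C3. C3 carries O7 by a single bond, O7 is singly bonded to N1, and N1 is joined by a double bond to C6, a methylene end. C3 and N1 are the two neighbours of O7, and the ethynyl group changes its partner from O7 to N1, the atom next door. At the saddle point C3, O7 and N1 form a three-membered ring, and C6 lies outside it. The product is a nitrone. Its new bond is N1-C3, and C3 now bears nitrogen where it bore oxygen. N1 now has three neighbours, C3, O7 and C6, and a formal positive charge. O7 is now bonded to N1 alone and bears a formal negative charge. In this class one molecule passes through the saddle point; its barriers here are measured from the minimum at the reactant end of the path, at B3LYP-D3(BJ)/def2-SVP, on that level's own geometries and harmonic frequencies, the gas ideal at 1 atm, 298.15 K. A Gibbs free energy of activation adds to the electronic barrier the changes in zero-point energy, thermal enthalpy and, times minus the temperature, entropy. For this step the calculation gives 60.6 kcal/mol in electronic energy and 58.6 kcal/mol in free energy: its correction is -2.0 kcal/mol. Over 111 counted steps of the class: a median correction of -1.6 kcal/mol, -2.4 kcal/mol to -0.5 kcal/mol for four in five; this step's correction lies inside that range. Taking 1.6 kcal/mol off the electronic barrier of each of these steps gave the one in free energy to within 1.1 kcal/mol in at least four cases in five: the margin to keep. On this step the rule predicts 59.0 kcal/mol, the calculation finds 58.6 kcal/mol, 0.4 kcal/mol away, inside the margin.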